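Begin at the reactant end of the path, before any bond has started to change, and look at what you have: `N#CC[N:3]=[N+:5]=[N-:9].CCO[C:4]#[CH:7]>>CCO[c:4]1[n:9][n:5][n:3](CC#N)[cH:7]1`. On the left stand two molecules, the azide `N#CCN=[N+]=[N-]` and the alkyne `C#COCC`, and on the right stands one, `CCOc1cn(CC#N)nn1`. The step drawn here, read from left to right, is a 1,3-dipolar cycloaddition of an azide to an alkyne.

Let us take the step apart, one molecule at a time. What is the azide? It is a chain of three nitrogens, N3, N5 and N9. As drawn, N5 in the middle carries a formal positive charge and N9 at the end of the chain carries a formal negative charge. N3, at the other end, is the one nitrogen with a carbon on it: a methylene group, which in turn bears a cyano group. So N3 carries a cyanomethyl group, and N9 carries no substituent at all.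

And the alkyne? Its two carbons, C4 and C7, are joined by a triple bond. C4 bears an ethoxy group, so an oxygen sits directly on that carbon. C7 bears a hydrogen. You now have two different ends on the azide and two different ends on the alkyne.

Which atoms meet? Read the labels on the right of the arrow. N3 is bonded to C7, and N9 is bonded to C4. So two bonds form: N3-C7 and N9-C4. The nitrogen with the cyanomethyl group pairs with the carbon that bears the hydrogen, and the unsubstituted nitrogen pairs with the carbon that bears the ethoxy group.

Does anything break? Every pair of atoms bonded on the left is still bonded on the right. Three bonds do change in character. C7-C4 is drawn triple in the alkyne and is a ring bond in the product. N3-N5 and N5-N9 are drawn double in the azide and are ring bonds in the product.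

What do you end up with? The product is a five-membered ring of three nitrogens and two carbons. Walk round it by label: C4, N9, N5, N3, C7, and back to C4. The ethoxy group is on C4, the cyanomethyl group is on N3, and the hydrogen is on C7.

How far a bond has come means the share that it has made of its change in Wiberg bond order between the path's two ends; energies are electronic, at B3LYP-D3(BJ)/def2-SVP, in the gas phase, counted from the complex of the two partners. 20.1 kcal/mol up to the saddle point, -75.8 kcal/mol from end to end of the path. The saddle point in numbers: N3-C7 2.18 Å (bond order 0.28) and N9-C4 2.31 Å (bond order 0.25). At the saddle point the two forming bonds have come 21% of their way on the mean; its class, 145 steps computed alike, has a median of 22%, with eight of ten from 21% to 24%: this step lies at the lower edge of that span, within a point of its end. Cut in two at their median reaction energy, -66.6 kcal/mol, these steps stand so: the more downhill half has its saddle points at a median of 21%, the other half at 22%: within a point of each other: in this class the two halves do not part; this step is of the more downhill half. Beside two other classes computed alike, from the most downhill on, each with its median reaction energy and the median of how far the bonds have come at its saddle points: this step's own class, 145 steps: -66.6 kcal/mol, 22%; 43 steps of the kind a retro-Diels-Alder loss of an alkene from a bicyclooctadiene to an arene: -10.3 kcal/mol, 50%; 34 steps of the kind a [2+2] cycloreversion of a beta-lactam to an alkene and an isocyanate: +13.8 kcal/mol, 66%. Within 2 points of the median of this step's class: there lie eight of ten or more of its steps, and so much a next step of the class has to allow for.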